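One bond has to be made and two have to be broken in `[H]/[N:6]=[C:3](\N)[CH2:7][CH2:1][CH2:4]C>>N[C:3]([NH2:6])=[CH2:7].C[CH:4]=[CH2:1]`: N6-H4 is made, while C4-H4 and C1-C7 are broken. Steps of two public data sets, computed anew, with the same pattern of forming, breaking and order-changing bonds between the same elements make up its class. The reactant is pentanamidine, an open chain of five carbons that ends in the amidine carbon C3. C3 carries an amino group, which has no bond on the list of changes, and a double bond to N6. N6 bears one hydrogen of its own, and that hydrogen stays on it. From C3 the chain runs through three methylene carbons, C7, C1 and C4, and ends in a methyl group on C4. C7 and C1 each carry two hydrogens and no other substituent. C4 carries the methyl group, the hydrogen H4 and one further hydrogen. H4 therefore starts on a methylene carbon of the alkyl chain, and three carbons, C3, C7 and C1, lie between C4 and N6. Every species in the step is neutral as drawn. At the saddle point the reacting atoms form a ring of six atoms: N6, C3, C7, C1, C4 and H4. Loss of C1-C7 divides the one molecule into two. In the larger product, C3-C7 rises to a double bond and C3-N6 drops to a single bond, which leaves C3 bearing two amino groups and C7 as a methylene end. In propene, C4-C1 rises to a double bond, and C4 now bears the methyl group and a single hydrogen. Counted from the minimum at the reactant end of the path: electronic energies, gas phase, geometries from B3LYP-D3(BJ)/def2-SVP throughout. This step's barrier reads 59.6 kcal/mol at M06-2X/def2-TZVP and 61.2 kcal/mol at ωB97M-V/def2-TZVP, a move by +1.6 kcal/mol. Its class, 41 steps computed alike, has a median of +1.7 kcal/mol for that change, with eight of ten from +0.6 kcal/mol to +2.3 kcal/mol: this step lies inside that span. A next step of this class computed alike: its barrier at M06-2X/def2-TZVP plus the class's median, give or take 1.1 kcal/mol, is what to expect at ωB97M-V/def2-TZVP: it held in eight of ten or more of these steps. On this step itself 59.6 kcal/mol with the median added gives 61.3 kcal/mol, 0.1 kcal/mol from the 61.2 kcal/mol at ωB97M-V/def2-TZVP: within that allowance; with nothing added the two barriers lie 1.6 kcal/mol apart; this step is one of the 41 steps counted.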